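In `C[S@:4]([CH2:2][C:7](c1cccc(C#N)c1)=[CH2:9])=[O:6]>>C[S:4][O:6][CH2:9][C:7](c1cccc(C#N)c1)=[CH2:2]` the bond to be made is C9-O6 and the bond to be broken is C2-S4: oxygen O6 moves onto the methylene end C9, and sulfur S4 gives up its link to the methylene carbon C2. The reactant is a sulfoxide. Its sulfur S4 is a stereocentre as drawn and carries three groups: a methyl group, the oxygen O6 in a double bond, and the allyl chain through C2. That chain runs from C2 to the middle carbon C7, and C7 is joined by a double bond to C9. C7 also bears a benzene ring, and this ring has a cyano group in the meta position to C7. In the same step, C7-C2 rises to a double bond, C9-C7 drops to a single bond, and S4-O6 drops to a single bond. The reacting atoms S4, O6, C9, C7 and C2 form a ring of five atoms at the transition state. The product is a sulfenate ester: C9 now bears O6, S4 has lost its drawn configuration, and C2 is the new methylene end.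

Of this reaction's class 32 reactions are computed by us and summarised on a card (the numbers of one class's reactions, counted together); each is, as drawn, a [2,3]-sigmatropic rearrangement of an allylic sulfoxide or selenoxide (the Mislow-Evans type); these reactions all start from an allyl methyl sulfoxide with a group on the middle carbon or an (E) group on the far end carbon of the allyl part, or a sulfoxide with an unsubstituted allyl group and a carbon group other than methyl on sulfur; they have 11 to 15 non-hydrogen atoms in all. Energies are electronic energies at ωB97M-V/def2-TZVP//B3LYP-D3(BJ)/def2-SVP in the gas phase; a barrier counts from the minimum at the reactant end of the path. From 23.0 kcal/mol to 26.3 kcal/mol run the middle eight tenths of the card's barriers; the median of all is 24.4 kcal/mol. The card's test on itself: each member is left out in turn and given the median of the others; the mean absolute error is 1.3 kcal/mol, and 81% of the estimates lie within two kcal/mol. For this reaction the estimate, the median of the other members, is 24.5 kcal/mol. Computed for this reaction itself, the barrier is 24.3 kcal/mol. Of the card's barriers eight in ten fill a range, and this one lies inside it. Estimate and calculation lie 0.2 kcal/mol apart, the estimate too high; on the mean the card errs by 1.3 kcal/mol, so this miss is the smaller. At the saddle point, in eight of ten of the card's reactions C9-O6 measures between 2.03 Å and 2.13 Å; the card's estimate is 2.06 Å, the calculated length 2.06 Å; in eight of ten of the card's reactions C2-S4 measures between 2.44 Å and 2.61 Å; the card's estimate is 2.48 Å, the calculated length 2.45 Å.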